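As drawn, `C/[CH:2]=[N+:8](/C)[O-:4].COC(=O)CC[C:3]#[CH:7]>>COC(=O)CC[C:3]1=[CH:7][C@H:2](C)[N:8](C)[O:4]1` has a methyl group and a hydrogen on C2, and a methyl group on N8, which carries the positive charge. The negative charge sits on O4, bound to N8. In the other partner, C7 carries a hydrogen and C3 carries a chain of two methylene groups ending in the ester group. Two bonds form, C2-C7 and O4-C3. C2-N8 drops to a single bond, and C7-C3, drawn triple on the left, is drawn double on the right.

As drawn, from left to right, this step is a 1,3-dipolar cycloaddition of a nitrone to an alkyne.

The saddle point and the minima on both sides were optimised at B3LYP-D3(BJ)/def2-SVP in the gas phase, and at that saddle point the reacting atoms form a ring of five atoms. Every other level here is a single point on those structures. What does each change of level do to the barrier, and how high is the barrier at each level?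

The setting, unless another is named: electronic energy, B3LYP-D3(BJ)/def2-SVP, the gas phase, with a barrier measured from the separated molecules. Four single points stand beside the geometry's own level, and each shift is counted from that level. To begin with, in electronic energy in the gas phase, the change from B3LYP-D3(BJ)/def2-SVP to B3LYP/6-31G(d)//B3LYP-D3(BJ)/def2-SVP raises the barrier, counted from the separated molecules, by 8.4 kcal/mol. Next, in electronic energy in the gas phase, the change from B3LYP-D3(BJ)/def2-SVP to M06-2X/6-311+G(d,p)//B3LYP-D3(BJ)/def2-SVP raises the barrier, counted from the separated molecules, by 6.4 kcal/mol. The third single point brings a new functional into view: in electronic energy in the gas phase, the change from B3LYP-D3(BJ)/def2-SVP to PBE0-D3(BJ)/def2-SVP//B3LYP-D3(BJ)/def2-SVP moves the barrier, counted from the separated molecules, by 0.8 kcal/mol: the two values count as about the same. With the basis set changed as well, in electronic energy in the gas phase, the change from B3LYP-D3(BJ)/def2-SVP to PBE0-D3(BJ)/def2-TZVP//B3LYP-D3(BJ)/def2-SVP raises the barrier, counted from the separated molecules, by 5.0 kcal/mol.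

What are the barriers themselves, level by level? Keeping the structures of the saddle point and of the minima on both sides as B3LYP-D3(BJ)/def2-SVP gave them, the barrier in electronic energy above the separated molecules in the gas phase is 5.7 kcal/mol at B3LYP-D3(BJ)/def2-SVP, 14.1 kcal/mol at B3LYP/6-31G(d), 12.1 kcal/mol at M06-2X/6-311+G(d,p), 4.9 kcal/mol at PBE0-D3(BJ)/def2-SVP and 10.7 kcal/mol at PBE0-D3(BJ)/def2-TZVP.

Now the two ends of the step, with the ring closed on the right-hand side. What energy lies between them at each level? The geometry's own level gives a reaction energy of -51.1 kcal/mol between the separate, relaxed molecules of the two sides, in electronic energy at B3LYP-D3(BJ)/def2-SVP in the gas phase. The first single point gives a reaction energy of -44.8 kcal/mol between the separate, relaxed molecules of the two sides, in electronic energy at B3LYP/6-31G(d)//B3LYP-D3(BJ)/def2-SVP in the gas phase. The second gives a reaction energy of -49.1 kcal/mol between the separate, relaxed molecules of the two sides, in electronic energy at M06-2X/6-311+G(d,p)//B3LYP-D3(BJ)/def2-SVP in the gas phase. The third gives a reaction energy of -57.8 kcal/mol between the separate, relaxed molecules of the two sides, in electronic energy at PBE0-D3(BJ)/def2-SVP//B3LYP-D3(BJ)/def2-SVP in the gas phase. The fourth gives a reaction energy of -51.1 kcal/mol between the separate, relaxed molecules of the two sides, in electronic energy at PBE0-D3(BJ)/def2-TZVP//B3LYP-D3(BJ)/def2-SVP in the gas phase.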